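I begin with the drawing: `C[CH:1]=O.N=[C:7]=[NH:8]>>[H]/N=[CH:7]/[NH:8][C:1](C)=O`. On the left, C1 carries three things I care about: a methyl group, a double-bonded oxygen and H1. So this partner is an aldehyde. The other partner is a chain of three heavy atoms, nitrogen, carbon, nitrogen, joined by two double bonds. C7 sits in the middle of that chain. N8 is one end of it and carries one hydrogen. The other end is an unlabelled nitrogen with a hydrogen of its own. On the right, C7 carries the former H1 and N8 is joined to C1. The methyl group and the oxygen stay on C1. The unlabelled nitrogen keeps its double bond to C7.

I count the changes. Two bonds form: C7-H1 and N8-C1. One bond breaks: C1-H1. N8-C7 drops to a single bond. The reacting atoms C1, H1, C7 and N8 make a ring of four atoms at the transition state.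

Before any number, I take what a forecaster expected from these structures alone. The forecaster reasoned that N8 would act as a nucleophile and C1 as an electrophilic carbon. N8 should lean toward C1 and push electron density into the carbonyl oxygen. That should loosen C1-H1 and make the hydrogen more hydridic. The forecaster thought C7 would grow electron-poor as N8 committed its lone pair, and that C7 would then be ready to accept the hydrogen. The forecaster concluded that N8-C1 would change before C1-H1. It expected the hydrogen to finish its transfer on the far side of the transition state. It pictured a path in two stages through a single transition state. It judged the transition state central. The forecaster argued that this kind of four-centre addition would be costly because a strong carbon-hydrogen bond would have to break. It guessed one figure for the barrier.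

Now I go to the calculation. I need a yardstick for energies. The level is B3LYP-D3(BJ)/def2-SVP in the gas phase and the energies are given in electronic energy, unless something else is named; a barrier is counted from the complex of the two partners. I need one for bonds too. Bond orders are Wiberg bond orders in the IAO basis.

Where is the top of the climb? The transition state lies at 34% of the stretch of the path in which the bonds change. I stop there and look at the two bonds to H1 and the new bond from N8. 34% into the stretch of the path in which the bonds change, the electronic energy at B3LYP-D3(BJ)/def2-SVP in the gas phase stands at 53.4 kcal/mol above the complex of the two partners; C7-H1 is 1.43 Å long (bond order 0.38), N8-C1 is 1.91 Å long (0.41), C1-H1 is 1.38 Å long (0.45).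

That top gives the height of the step. The climb comes out as a barrier in electronic energy above the complex of the two partners at B3LYP-D3(BJ)/def2-SVP in the gas phase that comes to 53.4 kcal/mol. Beside it stands a barrier in electronic energy above the complex of the two partners at ωB97M-V/def2-TZVP//B3LYP-D3(BJ)/def2-SVP in the gas phase that comes to 58.4 kcal/mol. On the height, the blind forecast of 40.0 kcal/mol for the barrier in electronic energy above the complex of the two partners at B3LYP-D3(BJ)/def2-SVP in the gas phase lies 13.4 kcal/mol under the calculated value. Position is my next item. The blind forecast that the transition state would be central holds: judged by how far the bond changes have come, the transition state is central.

Do the bonds change together or one after the other? I take each bond at the point where it is half changed. Here is the bond that breaks. C1-H1 is half changed at 34% of the stretch of the path in which the bonds change. Now the two that form: C7-H1 is half changed at 36% of that stretch, and N8-C1 is half changed at 44% of that stretch. Concerning the sequence, the blind forecast that N8-C1 would change before C1-H1 along the path has the numbers leaning against it: they put C1-H1 ahead, though not by enough on every measure for a firm call. For the shape of the whole path, the forecast that the path would run in two stages does not hold: along the path the bonds change in one stage.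

One more stop remains. I go past the saddle point to a place close to the far end of the stretch and read the same three bonds again. 97% into the stretch of the path in which the bonds change, the electronic energy at B3LYP-D3(BJ)/def2-SVP in the gas phase stands at 9.7 kcal/mol below the complex of the two partners; C7-H1 is 1.11 Å long (bond order 0.92), N8-C1 is 1.45 Å long (0.96), C1-H1 is 2.29 Å long (0.00). The point at 97% of that stretch is not the path's end: its energy stands 18.7 kcal/mol above the minimum at the product end of the path. The step has a reaction energy in electronic energy between the minima at the two ends of the path at B3LYP-D3(BJ)/def2-SVP in the gas phase that comes to -28.4 kcal/mol.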